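The question is which bonds change between which named atoms in the step `c1ccc(C(c2ccccc2)[S@H+:1][SiH2-:3])cc1>>c1ccc(C(c2ccccc2)[S:1][SiH3:3])cc1`, what stands at those atoms on either side of it, and where its barrier stands among steps of its kind.

Si3-H1 has to be made and S1-H1 has to be broken. As drawn, from left to right, this step is a shift of a hydrogen from sulfur to silicon in the Lewis adduct of a silylene with a single thiol molecule, the second half of the insertion into the S-H bond, computed in the gas phase.

The reactant is `c1ccc(C(c2ccccc2)[S@H+:1][SiH2-:3])cc1`. Its sulfur, S1, has three bonds: to H1, to Si3 and to a carbon that bears no label. That carbon carries two phenyl rings and one hydrogen, and the substituent on S1 is a diphenylmethyl group. S1 carries a formal positive charge. Si3 is bonded to S1 and to two hydrogens, and it carries a formal negative charge. The molecule is neutral overall, with the two opposite formal charges on directly bonded atoms. H1 stands on the positive S1, and its new partner is the negative Si3, the direct neighbour of S1.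

The product is `c1ccc(C(c2ccccc2)[S:1][SiH3:3])cc1`. New in it is the bond from Si3 to H1: Si3 now bears three hydrogens and S1, and it has no formal charge. S1 has no formal charge either, and it now has two bonds, to Si3 and to the carbon of the diphenylmethyl group.

Both barriers are electronic energies in the gas phase, counted from the reactant at its lowest located minimum, on geometries from B3LYP-D3(BJ)/def2-SVP. The barrier of this step: 16.0 kcal/mol at B3LYP-D3(BJ)/def2-SVP; 19.6 kcal/mol at ωB97M-V/def2-TZVP; the move, +3.6 kcal/mol. The median move among 141 steps of its class computed alike is +3.7 kcal/mol; eight of ten moves range from +2.9 kcal/mol to +4.8 kcal/mol: this step lies inside that span. For a next step computed alike, put the ωB97M-V/def2-TZVP barrier at the B3LYP-D3(BJ)/def2-SVP barrier plus the class's median, allowance 1.1 kcal/mol: in the class itself that held for eight of ten or more of the steps. Left as they are, this step's two barriers are 3.6 kcal/mol apart; once the median is added the distance is 0.1 kcal/mol (the sum: 19.7 kcal/mol): within the allowance. This step does not belong to the 141 steps counted.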